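Student: What happens to the bonds in `C[C:3]#[N+:7][C-:2](C)C.CN(C)C(=O)[C:9]#[N:6]>>CN(C)C(=O)[C:9]1=[N:6][C:2](C)(C)[N:7]=[C:3]1C`, and how high is the climb?

Tutor: Two bonds have to form, C3-C9 and C2-N6, and no bond is drawn as breaking. C9-N6 and C3-N7 are each drawn triple on the left and double on the right. The step drawn here, read from left to right, is a 1,3-dipolar cycloaddition of a nitrile ylide to a cyano group. Partner A is `C[C:3]#[N+:7][C-:2](C)C`, which bears C2, C3 and N7, and partner B is `CN(C)C(=O)[C:9]#[N:6]`, which bears N6 and C9. Now look at what sits on the reacting atoms: C3 bears one methyl group, C2 bears two, and C9 bears the dimethylamide group. The product holds a five-membered ring.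

Several questions stand open. Does the path stop at anything on its way to that ring? Which partner gives electrons to which? How far have the new bonds come at the top of the climb, and how high is that top?

Take the path itself. The path runs in one stage, and the saddle point carries a single imaginary frequency of 169i cm-1. How long are the new bonds there? The optimised structure has C3-C9 at 2.28 Å and C2-N6 at 2.61 Å at the transition state, and for comparison the ring in the product has C3-C9 at 1.50 Å at the product end of the path and C2-N6 at 1.47 Å.

To say how far each bond has come, we need a measure. Bond orders are Wiberg bond orders in the IAO basis and charges are IAO charges, at B3LYP-D3(BJ)/def2-SVP. C3-C9 stands at 22% of its change in bond order at the transition state, and C2-N6 stands at 12% of its change in bond order. What of the other bonds? Remember that N7-C2 is drawn single on both sides. At the saddle point the calculation has C9-N6 with a bond order of 2.63 and N7-C2 with a bond order of 1.52. The two forming bonds have made 17% of their change in bond order on average, and this is an early transition state.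

Now the electrons. Which way does charge move between the two molecules? Partner A has given up 0.24 e of charge at the transition state, and partner B has taken up 0.24 e of charge at the transition state. Turning to the frontier orbitals, the gap from the HOMO of partner A to the LUMO of partner B at B3LYP-D3(BJ)/def2-SVP, 3.4 eV, is smaller than the gap from the HOMO of partner B to the LUMO of partner A at B3LYP-D3(BJ)/def2-SVP, 7.6 eV.

We can move on to energies. For these, the level is ωB97M-V/def2-TZVP//B3LYP-D3(BJ)/def2-SVP in the gas phase, the energies are given in free energy (low modes after Grimme, 1 atm) and a barrier is counted from the separated molecules, unless something else is named. What does it cost to bend each partner into its shape at the saddle point? In the calculation, the electronic distortion energy of partner B at B3LYP-D3(BJ)/def2-SVP in the gas phase, 5.2 kcal/mol, is smaller than that of partner A, 7.1 kcal/mol. Set against those costs stands an electronic interaction energy of -17.8 kcal/mol between the two distorted partners at the transition state at B3LYP-D3(BJ)/def2-SVP in the gas phase.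

So how high is the top of the climb? The calculation gives a barrier that comes to 11.7 kcal/mol above the separated molecules, in free energy (low modes after Grimme, 1 atm) at ωB97M-V/def2-TZVP//B3LYP-D3(BJ)/def2-SVP in the gas phase. And where does the step end? Its computed end point lies at a reaction energy of -49.8 kcal/mol between the separate, relaxed molecules of the two sides, in free energy (low modes after Grimme, 1 atm) at ωB97M-V/def2-TZVP//B3LYP-D3(BJ)/def2-SVP in the gas phase.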